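I start with what is drawn. One partner is `O[CH:6]=[CH2:4]`: a carbon-carbon double bond between C6 and C4, with a hydroxyl group on C6 and a bare methylene end at C4. The other partner is `C/[CH:2]=[N:3]/[H]`: a carbon-nitrogen double bond between C2 and N3, a methyl group and H2 on C2, and H3 on N3. The products are `C[C:2]#[N:3]` and `O[CH2:6][CH3:4]`.

I compare the two sides, atom by atom. H2 sits on C2 at the start and on C6 at the end. H3 sits on N3 at the start and on C4 at the end. That fixes the list. H2-C2 breaks. H3-N3 breaks. C6-H2 forms. C4-H3 forms. C6-C4 drops to a single bond. C2 and N3 end up joined by a triple bond. Two hydrogens cross from one molecule to the other, and nothing else in either skeleton moves. The hydroxyl group stays on C6. The methyl group stays on C2.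

Now I count the reacting atoms at the saddle point: C2, N3, H3, C4, C6, H2. There they form a ring of six atoms.

The saddle point and the minima on both sides were optimised at B3LYP-D3(BJ)/def2-SVP in the gas phase. Every other level is a single point on those geometries. I need a convention for what comes next: unless something else is named, an energy here is an electronic energy at B3LYP-D3(BJ)/def2-SVP in the gas phase, and a barrier is counted from the separated molecules.

My questions are plain. How high is the barrier at the geometry's own level? How many kilocalories does it move when I change the level and leave the structures alone? Which way does each change go?

I take the shifts one level at a time. I begin with the level of the same basis set, and there, in electronic energy in the gas phase, the change from B3LYP-D3(BJ)/def2-SVP to B3LYP/def2-SVP//B3LYP-D3(BJ)/def2-SVP raises the barrier, counted from the separated molecules, by 4.0 kcal/mol. Next I move on to a level with a different name in both parts, where, in electronic energy in the gas phase, the change from B3LYP-D3(BJ)/def2-SVP to M06-2X/def2-TZVP//B3LYP-D3(BJ)/def2-SVP raises the barrier, counted from the separated molecules, by 8.5 kcal/mol. One level remains, and for it, in electronic energy in the gas phase, the change from B3LYP-D3(BJ)/def2-SVP to ωB97M-V/def2-TZVP//B3LYP-D3(BJ)/def2-SVP raises the barrier, counted from the separated molecules, by 9.2 kcal/mol.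

Now the barriers themselves, in the same order of levels. For this double hydrogen transfer, keeping the structures of the saddle point and of the minima on both sides as B3LYP-D3(BJ)/def2-SVP gave them, the barrier in electronic energy above the separated molecules in the gas phase is 31.0 kcal/mol at B3LYP-D3(BJ)/def2-SVP, 34.9 kcal/mol at B3LYP/def2-SVP, 39.5 kcal/mol at M06-2X/def2-TZVP and 40.2 kcal/mol at ωB97M-V/def2-TZVP.

The reaction energies get their own look, again level by level. At the geometry's own level the calculation gives a -15.3 kcal/mol reaction energy in electronic energy between the separate, relaxed molecules of the two sides at B3LYP-D3(BJ)/def2-SVP in the gas phase. The next level gives a -15.5 kcal/mol reaction energy in electronic energy between the separate, relaxed molecules of the two sides at B3LYP/def2-SVP//B3LYP-D3(BJ)/def2-SVP in the gas phase. Then comes a -18.8 kcal/mol reaction energy in electronic energy between the separate, relaxed molecules of the two sides at M06-2X/def2-TZVP//B3LYP-D3(BJ)/def2-SVP in the gas phase. The final one gives a -17.7 kcal/mol reaction energy in electronic energy between the separate, relaxed molecules of the two sides at ωB97M-V/def2-TZVP//B3LYP-D3(BJ)/def2-SVP in the gas phase.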